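Notes to self on this step: `Br[C:3]([CH:2]=[CH2:8])=[CH2:6].C/[N:9]=[CH:5]/C1CC1>>C[N:9]1[CH2:8][CH:2]=[C:3](Br)[CH2:6][C@@H:5]1C1CC1`.

The forecaster's first thought was that both new bonds would form in one step and would need no equal share of progress. The forecaster reasoned that C5 would be the more electron-poor end of the two-atom partner, so that C6 should reach it first. The forecaster thought N9 would lag behind because its lone pair and methyl group should make it electron-rich. The expected transition state would have C6-C5 shorter than C8-N9, with the carbon-carbon bond the further along of the two. The forecaster concluded that the transition state would be central once both bonds were averaged.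

For the barrier the forecaster expected two costs. The forecaster argued that a neutral imine with no electron-withdrawing activation would bring an electronic cost. The forecaster reasoned that bringing two molecules together would add an entropic penalty. The forecaster thought the bromine on C3 would change the barrier only a little. The forecaster concluded with one figure for the barrier in free energy.

Now to the structures themselves.

As drawn, from left to right, this step is a hetero-Diels-Alder reaction of a diene with a heterodienophile.

Partner A is `[CH2:8]=[CH:2][C:3](=[CH2:6])Br`, which bears C2, C3, C6 and C8, and partner B is `C/[N:9]=[CH:5]/C1CC1`, which bears C5 and N9.

As drawn, C6 and C8 are the two methylene ends, C2 and C3 are the inner carbons, and the bromine stands on C3. C5 bears the cyclopropyl group and N9 bears the methyl group. Two bonds form, C6-C5 and C8-N9, and the new ring has six atoms: N9, C8, C2, C3, C6 and C5. C3-C2 rises to a double bond. C6-C3 drops to a single bond, C2-C8 drops to a single bond and C5-N9 drops to a single bond.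

On to the calculation, beginning with the saddle point. The optimised structure has a single imaginary frequency of 461i cm-1. The path has a single stage. The reacting atoms form a ring of six atoms there, and the arrangement is exo.

How far apart are the atoms of the forming bonds at this point? The carbon-carbon contact comes out as a C6-C5 distance of 2.70 Å at the transition state. The forecast of 2.12 Å for C6-C5 turned out 0.58 Å too short. The carbon-nitrogen contact comes out as a C8-N9 distance of 1.83 Å. The forecast of 2.38 Å for C8-N9 turned out 0.55 Å too long. For scale, the finished ring has a C6-C5 distance of 1.55 Å at the product end of the path and a C8-N9 distance of 1.45 Å.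

Distances alone give only part of the story, so bond orders come next. The charges are IAO charges and the bond orders are of Wiberg's kind, in the IAO basis, at B3LYP-D3(BJ)/def2-SVP. The saddle point carries a bond order of 0.18 for C6-C5 at the transition state and a bond order of 0.55 for C8-N9. C6-C5 stands at 19% of its change in bond order, and C8-N9 stands at 54% of its change in bond order. The blind forecast that C6-C5 would be shorter and further along than C8-N9 does not hold. The two forming bonds have made 36% of their change in bond order on average. The blind forecast that the transition state would be central does not hold: this is an early transition state.

What about the sequence of the two bonds? Along the path C6-C5 lags behind C8-N9. The step stands at a synchronicity of 0.52 at the transition state. Of the stretching of the two forming bonds in the imaginary mode, C8-N9 makes up 90%, and of the stretching of the two forming bonds in the imaginary mode, C6-C5 makes up 10%.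

The bonds of the old skeleton deserve a look as well. Partner A has a bond order of 1.62 for C6-C3 at the transition state, a bond order of 1.34 for C2-C8 and a bond order of 1.32 for C3-C2. Partner B has a bond order of 1.59 for C5-N9.

Which way does charge move between the partners? Partner B has given up 0.16 e of charge at the transition state, and partner A has taken up 0.16 e of charge at the transition state. On the two methylene ends, C8 starts with -0.27 e on C8 at the reactant end of the path and then has -0.15 e on C8 at the transition state. C6 starts with -0.29 e on C6 at the reactant end of the path and then has -0.37 e on C6 at the transition state.

Next, the frontier orbitals of the separate molecules. Partner A has the HOMO of partner A at -6.8 eV at B3LYP-D3(BJ)/def2-SVP and the LUMO of partner A at -1.3 eV at B3LYP-D3(BJ)/def2-SVP. Partner B has the HOMO of partner B at -6.7 eV at B3LYP-D3(BJ)/def2-SVP and the LUMO of partner B at 0.1 eV at B3LYP-D3(BJ)/def2-SVP. The gap from the HOMO of partner A to the LUMO of partner B at B3LYP-D3(BJ)/def2-SVP, 6.8 eV, is larger than the gap from the HOMO of partner B to the LUMO of partner A at B3LYP-D3(BJ)/def2-SVP, 5.4 eV.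

What does it cost to reach this shape? What follows is free energy (harmonic, 1 atm) at ωB97M-V/def2-TZVP on geometries from B3LYP-D3(BJ)/def2-SVP in the gas phase, with each barrier counted from the separated molecules, wherever nothing else is named. The electronic distortion energy of partner A at B3LYP-D3(BJ)/def2-SVP in the gas phase, 21.1 kcal/mol, is larger than that of partner B, 4.7 kcal/mol. Set against that stands an electronic interaction energy of -9.5 kcal/mol between the two distorted partners at the transition state at B3LYP-D3(BJ)/def2-SVP in the gas phase. The electronic climb comes out as a barrier of 16.4 kcal/mol above the separated molecules, in electronic energy at B3LYP-D3(BJ)/def2-SVP in the gas phase.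

Does the medium matter for that climb? Going from the gas phase to the SMD (solvation model based on density) continuum model of toluene at B3LYP-D3(BJ)/def2-SVP, in electronic energy, moves the barrier, counted from the separated molecules, by 0.2 kcal/mol: the two values count as about the same. Going from the gas phase to the SMD (solvation model based on density) continuum model of acetonitrile at B3LYP-D3(BJ)/def2-SVP, in electronic energy, moves the barrier, counted from the separated molecules, by 0.4 kcal/mol: the two values count as about the same.

The step as a whole comes with a reaction energy of -15.0 kcal/mol between the separate, relaxed molecules of the two sides, in free energy (harmonic, 1 atm) at ωB97M-V/def2-TZVP//B3LYP-D3(BJ)/def2-SVP in the gas phase.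

Now the barrier in free energy. Level after level on the same structures (the saddle point and the minima on both sides, from B3LYP-D3(BJ)/def2-SVP), the barrier in free energy (harmonic, 1 atm) above the separated molecules in the gas phase reads 31.4 kcal/mol at B3LYP-D3(BJ)/def2-SVP, 35.4 kcal/mol at B3LYP-D3(BJ)/def2-TZVP, 33.7 kcal/mol at M06-2X/6-31G(d), 29.3 kcal/mol at PBE0-D3(BJ)/def2-SVP and 37.4 kcal/mol at ωB97M-V/def2-TZVP. The blind forecast of 38.0 kcal/mol for the barrier in free energy (harmonic, 1 atm) above the separated molecules at ωB97M-V/def2-TZVP//B3LYP-D3(BJ)/def2-SVP in the gas phase turned out 0.6 kcal/mol too high, which counts as a hit.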